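I start with the drawing: `CC[N:3]=[N+:9]=[N-:4].C[C:5](C=O)=[CH2:6]>>CC[N:3]1[N:9]=[N:4][CH2:6][C@@:5]1(C)C=O`. An ethyl group sits on N3, the substituted end of the azide. N9 is the central nitrogen and N4 is the bare end. On the other molecule, C5 carries a methyl group and an aldehyde group, while C6 is a methylene end with nothing else on it.

The step drawn here, read from left to right, is a 1,3-dipolar cycloaddition of an azide to an alkene.

I read the changes off the two sides. N3-C5 forms. N4-C6 forms. So two bonds form. N3-N9 drops to a single bond, and C5-C6 drops to a single bond. The product holds a five-membered ring of N3, N9, N4, C6 and C5, with the methyl group, the aldehyde group and a new stereocentre at C5. At the saddle point, the reacting atoms form a ring of five atoms, and the carbonyl group on C5 is s-trans.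

The calculation optimised that saddle point and the minima on both sides at B3LYP-D3(BJ)/def2-SVP. Every other level is a single point on those geometries. Now I ask my questions. How high is the barrier? How far does that number differ from level to level? And how far does the reaction energy differ? Energies are given in electronic energy at B3LYP-D3(BJ)/def2-SVP in the gas phase and a barrier is counted from the separated molecules, unless something else is named.

I settle the order now: one functional after another, and inside one functional, one basis set after another. The shifts come before the values. First, with B3LYP-D3(BJ)/def2-SVP as the reference, B3LYP-D3(BJ)/6-31G(d)//B3LYP-D3(BJ)/def2-SVP moves the barrier, counted from the separated molecules, by no more than 0.8 kcal/mol, in electronic energy in the gas phase: the two values count as about the same. Next, with B3LYP-D3(BJ)/def2-SVP as the reference, PBE0-D3(BJ)/def2-SVP//B3LYP-D3(BJ)/def2-SVP moves the barrier, counted from the separated molecules, by no more than 0.6 kcal/mol, in electronic energy in the gas phase: the two values count as about the same. Then, with B3LYP-D3(BJ)/def2-SVP as the reference, PBE0-D3(BJ)/def2-TZVP//B3LYP-D3(BJ)/def2-SVP gives a barrier, counted from the separated molecules, that is 3.1 kcal/mol higher, in electronic energy in the gas phase. Last, with B3LYP-D3(BJ)/def2-SVP as the reference, ωB97X-D/def2-SVP//B3LYP-D3(BJ)/def2-SVP gives a barrier, counted from the separated molecules, that is 3.9 kcal/mol higher, in electronic energy in the gas phase.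

I write the barriers down in that same order, with the geometry's own level in front. On the geometries optimised at B3LYP-D3(BJ)/def2-SVP, the saddle point's and those of the minima on both sides, the barrier in electronic energy above the separated molecules in the gas phase comes to 11.3 kcal/mol at B3LYP-D3(BJ)/def2-SVP, 10.5 kcal/mol at B3LYP-D3(BJ)/6-31G(d), 10.7 kcal/mol at PBE0-D3(BJ)/def2-SVP, 14.4 kcal/mol at PBE0-D3(BJ)/def2-TZVP and 15.2 kcal/mol at ωB97X-D/def2-SVP.

Now the reaction energies, in the same order again. I start from a reaction energy of -24.2 kcal/mol at B3LYP-D3(BJ)/def2-SVP in the gas phase, in electronic energy, between the separate, relaxed molecules of the two sides. Next I note a reaction energy of -25.4 kcal/mol at B3LYP-D3(BJ)/6-31G(d)//B3LYP-D3(BJ)/def2-SVP in the gas phase, in electronic energy, between the separate, relaxed molecules of the two sides. Then I have a reaction energy of -32.0 kcal/mol at PBE0-D3(BJ)/def2-SVP//B3LYP-D3(BJ)/def2-SVP in the gas phase, in electronic energy, between the separate, relaxed molecules of the two sides. After that I put down a reaction energy of -26.7 kcal/mol at PBE0-D3(BJ)/def2-TZVP//B3LYP-D3(BJ)/def2-SVP in the gas phase, in electronic energy, between the separate, relaxed molecules of the two sides. I end on a reaction energy of -31.6 kcal/mol at ωB97X-D/def2-SVP//B3LYP-D3(BJ)/def2-SVP in the gas phase, in electronic energy, between the separate, relaxed molecules of the two sides.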